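`C/[N:6]=[N+:9](\C)[N-:5]C.Cl[C:1]#[CH:4]`

The structures as drawn put a methyl group on each of N6, N9 and N5, a chlorine on C1 and a hydrogen on C4: `C/[N:6]=[N+:9](\C)[N-:5]C.Cl[C:1]#[CH:4]>>C[N:6]1[N:9](C)[N:5](C)[C:1](Cl)=[CH:4]1`. The step drawn here, read from left to right, is a 1,3-dipolar cycloaddition of an azimine to an alkyne. The azimine `C/[N:6]=[N+:9](\C)[N-:5]C` is an open chain of three nitrogen atoms with N9 in the middle: N6 is joined to N9 by a double bond, N9 bears a formal positive charge and the terminal N5 a formal negative charge. The alkyne `[CH:4]#[C:1]Cl` offers C1 and C4 as the two ends of its triple bond. The new bond N6-C4 forms at one end of the chain, and the new bond N5-C1 forms at the other. N6-N9 drops to a single bond, and C4-C1 becomes a double bond. The product `CN1C=C(Cl)N(C)N1C` is a five-membered ring of three nitrogen and two carbon atoms, and it carries no formal charge. Every structure stays as optimised in the gas phase; a solvent model changes the energy alone; every barrier here is an electronic energy at B3LYP-D3(BJ)/def2-SVP; a barrier is counted from the separated molecules. From the gas phase to a conductor-like polarizable continuum model of toluene this step's barrier goes from 20.3 kcal/mol to 19.6 kcal/mol; that makes a shift of -0.7 kcal/mol. Looking at all 406 counted steps of this class, eight of ten shifts lie from +0.8 kcal/mol to +3.3 kcal/mol, around a median of +2.0 kcal/mol; this step is one of the counted; it lies below that span. Turning to a further step of this class, to get the barrier in the conductor-like model of toluene, add 2.0 kcal/mol to the one in the gas phase, plus or minus 1.3 kcal/mol, the farthest that the span runs from its median; the margin is on the shift alone, not on how true the continuum model is; at 1.3 kcal/mol the margin is over half of the median's 2.0 kcal/mol: the rule says which way the barrier shifts rather than how far. Taking this step as the case, 20.3 kcal/mol plus 2.0 kcal/mol is 22.3 kcal/mol, and the calculation in the conductor-like model of toluene has 19.6 kcal/mol, so that 2.7 kcal/mol lies between the two, outside the margin; with nothing added the gap would be 0.7 kcal/mol: on this step the rule does worse than leaving the barrier as it is.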